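Look at the starting material `[CH2:9]=[CH:8][C@@H:4]([O:6][C:5](=[NH:7])C(Cl)(Cl)Cl)C(C)(C)C` as drawn. C4 is the carbinol carbon: it carries a tert-butyl group, one hydrogen, the oxygen O6 and a vinyl group, whose inner carbon is C8 and whose terminal methylene is C9. O6 links C4 to C5, and C5 carries the trichloromethyl group and a double bond to N7, which has one hydrogen on it. So the imidate nitrogen and the end of the vinyl group sit at the two ends of a chain of six atoms: N7, C5, O6, C4, C8, C9.

As drawn, from left to right, this step is a [3,3]-sigmatropic rearrangement of an allylic imidate to an amide (the Overman type).

Comparing the two drawings gives the list of jobs to be done. N7-C9 forms and O6-C4 breaks. C8-C9 drops to a single bond while C4-C8 rises to a double bond. At the other end of the chain, C5-O6 rises to a double bond and N7-C5 drops to a single bond. The drawn product `CC(C)(C)/[CH:4]=[CH:8]/[CH2:9][NH:7][C:5](=[O:6])C(Cl)(Cl)Cl` has the tert-butyl group on a trans double bond, and C5 has become a carbonyl carbon with the trichloromethyl group still on it. At the transition state the reacting atoms form a ring of six atoms, in a chair.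

What would one expect from these structures alone? The forecaster reasoned that an imidate going over to a much more stable amide should release a lot of energy. It expected the two bonds to change in a coupled way, in one single stage. The forecaster judged O6-C4 to be a relatively weak bond on a branched secondary carbon. It argued that this bond should loosen readily as allylic character would develop. The forecaster pictured N7 as a good nucleophile pulled in by an electron-poor imidate. It concluded that cleavage of O6-C4 should run somewhat ahead of formation of N7-C9. The forecaster reasoned that so strongly downhill a step should have an early transition state. It reasoned that this class of rearrangement should need moderate heating. The forecaster guessed a single figure for the barrier of this substrate.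

With that laid out, the path can be walked from the imidate end. Before any energy is quoted, the ground rules: the level is B3LYP-D3(BJ)/def2-SVP in the gas phase and the energies are given in electronic energy, unless something else is named; a barrier is counted from the minimum at the reactant end of the path. As for how far each bond has got, the bond orders are of Wiberg's kind, in the IAO basis.

Start on the way up, and keep an eye on the new link between N7 and C9 and on the old one between O6 and C4. 23% into the stretch of the path in which the bonds change, the electronic energy at B3LYP-D3(BJ)/def2-SVP in the gas phase stands at 24.7 kcal/mol above the minimum at the reactant end of the path; N7-C9 is 2.46 Å long (bond order 0.11), O6-C4 is 1.81 Å long (0.57).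

The next thing to settle is the position of the top of the path. Where does the transition state lie? The transition state lies at 41% of the stretch of the path in which the bonds change. The blind forecast that the transition state would be early does not hold: judged by how far the bond changes have come, the transition state is central.

A chemist planning a reaction wants the height of that top next. For this, the calculation gives a barrier of 27.7 kcal/mol in electronic energy above the minimum at the reactant end of the path at B3LYP-D3(BJ)/def2-SVP in the gas phase. Beside it stands a barrier of 33.8 kcal/mol in electronic energy above the minimum at the reactant end of the path at ωB97M-V/def2-TZVP//B3LYP-D3(BJ)/def2-SVP in the gas phase. The blind forecast of 28.0 kcal/mol for the barrier in electronic energy above the minimum at the reactant end of the path at B3LYP-D3(BJ)/def2-SVP in the gas phase came out 0.3 kcal/mol too high, which counts as a hit.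

Do the two bonds change together or one after the other? The blind forecast that O6-C4 would change before N7-C9 along the path holds: along the path O6-C4 changes before N7-C9. O6-C4 is half changed at 33% of the stretch of the path in which the bonds change, and N7-C9 is half changed at 58% of that stretch.

That leaves the number of stages. The blind forecast that the path would run in one stage holds: the path has a single stage.

Now go over the top and look at the same two bonds again. 74% into the stretch of the path in which the bonds change, the electronic energy at B3LYP-D3(BJ)/def2-SVP in the gas phase stands at 15.6 kcal/mol above the minimum at the reactant end of the path; N7-C9 is 1.79 Å long (bond order 0.73), O6-C4 is 2.30 Å long (0.08). The point at 74% of that stretch is not the path's end: its energy stands 34.3 kcal/mol above the minimum at the product end of the path. The step as a whole comes out with a reaction energy of -18.7 kcal/mol in electronic energy between the minima at the two ends of the path at B3LYP-D3(BJ)/def2-SVP in the gas phase.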